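Bonds to make and break in `O=[C:6]1[C@H:9]2[CH:10]=[C:2](C(F)(F)F)[C@@H:3]([O:1]1)[CH:5]=[C:4]2c1ccccn1>>O=[C:6]=[O:1].FC(F)(F)[c:2]1[cH:10][cH:9][c:4](-c2ccccn2)[cH:5][cH:3]1`: C9-C6 and C3-O1 break, and no pair of atoms gets a new bond. The step drawn here, read from left to right, is a retro-Diels-Alder loss of carbon dioxide from the bicyclic adduct of a 2-pyrone and an alkyne.

The reactant `O=[C:6]1[O:1][C@H:3]2[CH:5]=[C:4](c3ccccn3)[C@@H:9]1[CH:10]=[C:2]2C(F)(F)F` has C9 and C3 as its bridgeheads, each carrying one hydrogen. Three two-atom bridges run between them: the lactone bridge of C6 and O1, the bridge of C10 and C2, and the bridge of C5 and C4. C6 is the carbonyl carbon, bonded to C9 and O1 and bearing an oxygen outside the ring. Drawn double bonds link C10 to C2 and C4 to C5. C2 carries the trifluoromethyl group and stands next to C3, the bridgehead that holds O1. C4 carries a pyridine ring, joined through the carbon next to the ring nitrogen, and stands next to C9, the bridgehead that holds C6. C10 and C5 each carry one hydrogen.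

One product is `O=[C:6]=[O:1]`, made of C6, O1 and the carbonyl oxygen; O1-C6 rises to a double bond. The other is `FC(F)(F)[c:2]1[cH:10][cH:9][c:4](-c2ccccn2)[cH:5][cH:3]1`, whose six-membered benzene ring is made of C2, C10, C9, C4, C5 and C3, with the trifluoromethyl group and the pyridine ring para to each other. C9-C10, C9-C4, C2-C3 and C3-C5 gain double-bond character. C10-C2 and C4-C5 go over from drawn double bonds to bonds of that benzene ring.

Nothing was optimised in a solvent model: the gas-phase geometries are kept, and the energy in such a model is computed on them as they are; all barriers rest on electronic energies from B3LYP-D3(BJ)/def2-SVP; a barrier is counted from the reactant at its lowest located minimum. From the gas phase to a conductor-like polarizable continuum model of acetonitrile this step's barrier goes from 15.5 kcal/mol to 14.8 kcal/mol, a shift of -0.7 kcal/mol with the change of medium. Looking at all 367 counted steps of this class, the median shift of the barrier is -1.0 kcal/mol; eight of ten lie between -1.8 kcal/mol and -0.2 kcal/mol; this step is one of the counted; it lies within that span. Where a further step of this class comes in, its barrier in the gas phase less 1.0 kcal/mol stands for the one in the conductor-like model of acetonitrile, plus or minus 0.8 kcal/mol, the farthest that the span runs from its median; the margin is on the shift alone, not on how true the continuum model is; more than half of the median shift is margin here (0.8 kcal/mol of 1.0 kcal/mol): the direction carries to a further step, the size much less so. With this step's own numbers the rule reads 15.5 kcal/mol less 1.0 kcal/mol, or 14.5 kcal/mol; the barrier computed in the conductor-like model of acetonitrile is 14.8 kcal/mol; the two lie 0.3 kcal/mol apart, inside the margin; without the 1.0 kcal/mol of the rule the gap is 0.7 kcal/mol.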